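Let us begin at the board, with the drawing itself: `C/[N+:2]([O-:4])=[CH:8]/c1ccccc1F.FC(F)[C:7]#[CH:1]>>C[N:2]1[O:4][C:7](C(F)F)=[CH:1][C@H:8]1c1ccccc1F`. What sits on the reacting atoms? In the first molecule, N2 carries a methyl group and a formal positive charge, O4 carries a formal negative charge, and C8 bears one hydrogen and a phenyl ring with fluorine next to its point of attachment. In the second molecule, C7 carries the difluoromethyl group, and C1, at the end of the triple bond, carries one hydrogen.

Now follow the atoms across the arrow. You see C8 joined to C1 and O4 joined to C7, so two bonds form, and N2, O4, C7, C1 and C8 make up a five-membered ring. C8-N2 drops to a single bond, and C1-C7 is a double bond in the product. The step drawn here, read from left to right, is a 1,3-dipolar cycloaddition of a nitrone to an alkyne.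

What can the drawing not tell you? How high is the barrier? When someone quotes "the barrier" of this one saddle point, how many numbers can stand behind that word? Does the number move with the level of theory, and does it move with the medium? Let us fix our terms. Here the level is ωB97M-V/def2-TZVP//B3LYP-D3(BJ)/def2-SVP in the gas phase, energies are told in electronic energy and a barrier is measured from the separated molecules, save where something else is named. For this step, the calculation arrives at a barrier of 11.2 kcal/mol in electronic energy above the separated molecules at ωB97M-V/def2-TZVP//B3LYP-D3(BJ)/def2-SVP in the gas phase.

Is that the one possible number? Keep the geometries, change the level, and you get a row of values. The barrier in electronic energy above the separated molecules in the gas phase, always with the saddle point and the minima on both sides as optimised at B3LYP-D3(BJ)/def2-SVP, comes to 7.5 kcal/mol at B3LYP-D3(BJ)/def2-SVP, 8.5 kcal/mol at M06-2X/6-31G(d), 10.3 kcal/mol at PBE0-D3(BJ)/def2-TZVP, 9.4 kcal/mol at ωB97X-D/def2-SVP and 11.2 kcal/mol at ωB97M-V/def2-TZVP. How does each stand against the level that made the geometries? Take them one at a time. With B3LYP-D3(BJ)/def2-SVP as the reference, M06-2X/6-31G(d)//B3LYP-D3(BJ)/def2-SVP moves the barrier, counted from the separated molecules, by no more than 1.0 kcal/mol, in electronic energy in the gas phase: the two values count as about the same. Next, with B3LYP-D3(BJ)/def2-SVP as the reference, ωB97X-D/def2-SVP//B3LYP-D3(BJ)/def2-SVP gives a barrier, counted from the separated molecules, that is 1.9 kcal/mol higher, in electronic energy in the gas phase. Then, with B3LYP-D3(BJ)/def2-SVP as the reference, PBE0-D3(BJ)/def2-TZVP//B3LYP-D3(BJ)/def2-SVP gives a barrier, counted from the separated molecules, that is 2.8 kcal/mol higher, in electronic energy in the gas phase.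

What about the surroundings? You have two solvents here, each with two continuum models. For the first solvent, going from the gas phase to a conductor-like polarizable continuum model of acetonitrile at B3LYP-D3(BJ)/def2-SVP, in electronic energy, raises the barrier, counted from the separated molecules, by 3.2 kcal/mol. Beside that, going from the gas phase to the SMD (solvation model based on density) continuum model of acetonitrile at B3LYP-D3(BJ)/def2-SVP, in electronic energy, raises the barrier, counted from the separated molecules, by 2.7 kcal/mol. Turn to the second solvent, and going from the gas phase to a conductor-like polarizable continuum model of toluene at B3LYP-D3(BJ)/def2-SVP, in electronic energy, raises the barrier, counted from the separated molecules, by 1.8 kcal/mol. Beside that, going from the gas phase to the SMD (solvation model based on density) continuum model of toluene at B3LYP-D3(BJ)/def2-SVP, in electronic energy, raises the barrier, counted from the separated molecules, by 1.8 kcal/mol.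

And where does the step lead? The path has a reaction energy that comes to -36.8 kcal/mol in electronic energy between the minima at the two ends of the path at B3LYP-D3(BJ)/def2-SVP in the gas phase. It also has a reaction energy that comes to -43.2 kcal/mol in electronic energy between the minima at the two ends of the path at ωB97M-V/def2-TZVP//B3LYP-D3(BJ)/def2-SVP in the gas phase.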